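In `CN(C)C(=O)[C@@H:1]1[CH:5]=[CH:9][CH2:3][CH:11]=[CH:8]1>>CN(C)C(=O)[c:1]1[cH:5][cH:9][cH:3][cH:11][cH:8]1.[H][H]`, the bonds to be made and broken are these: H1-H3 forms, H1-C1 breaks and C3-H3 breaks. So you count one new bond and two lost ones, and everything else happens inside the ring.

Where do those two hydrogens sit? H1 stands on C1, the ring carbon that also carries the dimethylamide group, and H3 stands on C3, the methylene carbon. Walk round the ring and you meet C1, C5, C9, C3, C11 and C8: six carbons, with two ring carbons on either side between C1 and C3. The double bonds as drawn are C5-C9 and C11-C8. Each of them bridges the two saturated carbons: C5 and C8 are bonded to C1, C9 and C11 to C3.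

What is left when both hydrogens have gone? C1 keeps its dimethylamide group and has no hydrogen, and C3 keeps one hydrogen of its own. So C1-C5, C1-C8, C9-C3 and C3-C11 gain double-bond character, and C5-C9 and C11-C8 fall in bond order.

What comes out of the step? Two species: the amide `CN(C)C(=O)[c:1]1[cH:5][cH:9][cH:3][cH:11][cH:8]1` and a molecule of dihydrogen, `[H][H]`. Check the hydrogens on the ring: it carries seven in `CN(C)C(=O)[CH:1]1[CH:5]=[CH:9][CH2:3][CH:11]=[CH:8]1` and five in the product, and the missing two are H1 and H3. The dimethylamide group has no bond among those that change: its carbonyl carbon stays bonded to C1 throughout.

What does all this cost?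

No structure was relaxed in a solvent: each number there rests on single points at the gas-phase geometries and is set against the gas phase; energies are electronic, at B3LYP-D3(BJ)/def2-SVP, the barrier counted from the minimum at the reactant end of the path; 0.5 kcal/mol or less counts as about the same. The calculation assigns this step a barrier of 46.5 kcal/mol in the gas phase. For acetonitrile, the conductor-like model lowers the barrier by 1.0 kcal/mol; SMD lowers it by 0.8 kcal/mol. For toluene, the conductor-like model lowers the barrier by 0.5 kcal/mol; SMD lowers it by 0.2 kcal/mol: both count as about the same as in the gas phase. Between the two solvents in the conductor-like model the barrier differs by 0.5 kcal/mol, which counts as about the same. The charges are IAO charges. The named atoms are the ring carbons C1, C5, C9, C3, C11 and C8 and the two hydrogens H1 and H3, and at them H1-H3 forms, H1-C1 and C3-H3 break, C1-C5, C1-C8, C9-C3 and C3-C11 gain double-bond character, and C5-C9 and C11-C8 fall in bond order. At the transition state the named atoms bear 0.35 e less charge, signs aside, than at the reactant end of the path. In every 100 steps computed alike whose named atoms bear over 0.10 e less charge, signs aside, at the transition state, acetonitrile in the conductor-like model lowers the barrier in 31, raises it in 33 and leaves it about the same in 36: this step belongs to the 31 with the lower barrier; in SMD acetonitrile lowers this step's barrier.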